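`CO[C:8]1=[CH:3][CH:9]=[CH:7][C@@H:2]1[SiH3:1]>>CO[C@@:8]1([SiH3:1])[CH:3]=[CH:9][CH:7]=[CH:2]1`

`CC(C)[C:8]1=[CH:3][CH:9]=[CH:7][C@@H:2]1[SiH3:1]>>CC(C)[C@@:8]1([SiH3:1])[CH:3]=[CH:9][CH:7]=[CH:2]1`

Each of the two reactions drawn here, read from left to right, is a [1,5]-sigmatropic shift of a silyl group around a cyclopentadiene ring.

In the methoxy member and the isopropyl member alike, the reactant is a cyclopentadiene whose saturated ring carbon, C2, bears one hydrogen and the silyl group through Si1; the ring runs from C2 through C8, C3, C9 and C7 back to C2. In each reaction, Si1-C8 forms and Si1-C2 breaks in the same step. C2-C7 rises to a double bond and C3-C9 rises to a double bond, while C8-C3 drops to a single bond and C9-C7 drops to a single bond. The one group that is changed stands on C8: a methoxy group, attached through oxygen, in the methoxy member, and an isopropyl group, attached through its methine carbon, in the isopropyl member. C8 is itself a reacting atom, the carbon that gains the bond to silicon, and it is bonded to C2. Each product is again a cyclopentadiene, with C8 as its saturated ring carbon, bearing the silyl group and the methoxy or isopropyl group.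

The zero of both barriers is the reactant at its lowest located minimum; the numbers compared are barriers at B3LYP-D3(BJ)/def2-SVP in the gas phase; two barriers that lie 1.0 kcal/mol or less apart count as too close to call; each structure is optimised at B3LYP-D3(BJ)/def2-SVP, and the harmonic frequencies are computed on it at the same level; 298.15 K and 1 atm, ideal gas, are the conditions of the free energies. For the methoxy member the barrier in electronic energy is 20.9 kcal/mol, for the isopropyl member it is 14.7 kcal/mol, a gap of 6.2 kcal/mol with the isopropyl member as the lower. In free energy one finds a barrier of 21.2 kcal/mol for the methoxy member and of 15.6 kcal/mol for the isopropyl member: the isopropyl member has the lower one, by 5.6 kcal/mol. The methoxy member's barrier moves by +0.3 kcal/mol from electronic energy to free energy, the isopropyl member's by +0.9 kcal/mol; the isopropyl member's barrier less the methoxy member's makes a gap of -6.2 kcal/mol before the change and of -5.6 kcal/mol after, a move of 0.6 kcal/mol. Taking the counted pairs of the class together, 132 pairs of 107 reactions, barriers move by 0.5 kcal/mol in the median, gaps by 0.3 kcal/mol, each taken without its sign; in eight of ten pairs the gap moves by 0.6 kcal/mol at most; counted over the 98 pairs whose gap is called in electronic energy: the same order in free energy in 93, the other order in none, too close to call in 5; this pair is among those counted. If a further pair of this class is in question, what the gap is in electronic energy serves as the estimate in free energy, and 0.6 kcal/mol is what eight of ten keep within; a single barrier moves further, though by less than twice as much: 0.5 kcal/mol in the median against 0.3 kcal/mol; how true the harmonic treatment is lies outside these numbers. With 0.6 kcal/mol, the move of this pair's gap lies within the 0.6 kcal/mol that eight of ten keep; the isopropyl member has the lower barrier in electronic energy and in free energy alike: the order holds.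

How often such an estimate holds was counted on some computed cases of the class; for further cases it may hold less often.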